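`C[C@@H:4]1[CH:2]=[C:1](F)[CH2:8][S:5]1(=O)=O`

Reading the drawing: a methyl group on C4, a fluorine on C1, two oxo oxygens on S5. The labelled reactant is `C[C@@H:4]1[CH:2]=[C:1](F)[CH2:8][S:5]1(=O)=O`. The ring has five atoms, four carbons and one sulfur, and it holds one carbon-carbon double bond. Going round it: S5 is bonded to C4, C4 to C2, C2 to C1 by the double bond, C1 to C8, and C8 back to S5. So S5 has two ring carbons as neighbours, C4 and C8, and they are different carbons: C4 holds the methyl group and one hydrogen and is a stereocentre as drawn, while C8 is a methylene with two hydrogens. The fluorine stands on the double-bond carbon C1, right next to C8. C2, the other double-bond carbon, carries one hydrogen and stands next to C4.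

The whole reaction is `C[C@@H:4]1[CH:2]=[C:1](F)[CH2:8][S:5]1(=O)=O>>C/[CH:4]=[CH:2]/[C:1](F)=[CH2:8].O=[S:5]=O`. One molecule goes in and two come out. In this step C4-S5 breaks and C8-S5 breaks, which takes S5 out of the ring with its two oxygens as sulfur dioxide, `O=S=O`; C4-C2 rises to a double bond, C1-C8 rises to a double bond, and C2-C1 drops to a single bond.

What remains is an open chain of four carbons in the order C4, C2, C1, C8, with a double bond at each end: the diene `C=C(F)/C=C/C`, labelled `C/[CH:4]=[CH:2]/[C:1](F)=[CH2:8]`. Every group stays on its atom. The methyl group is on C4, now a double-bond carbon with one hydrogen, and the stereocentre is gone. The fluorine is on C1, an inner carbon of the chain. C8 is the terminal methylene, still with two hydrogens, and C2 keeps its one hydrogen. At the C4 end the diene is drawn with the methyl group and C1 on opposite sides of the double bond.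

A card of this reaction's class is counted over 36 reactions that we have computed ourselves, each with a path that joins its two ends; each is, as drawn, a cheletropic loss of sulfur dioxide from a 3-sulfolene to a diene; all of them are computed here along the path that forms the new stereogenic double bond in the (E) form, start from a 3-sulfolene with groups at position 2 or 5 and at position 3 or 4, and vary in the group on a double-bond carbon of 3-sulfolene, with a fixed methyl group on the saturated ring carbon on the far side of the double bond. At ωB97M-V/def2-TZVP//B3LYP-D3(BJ)/def2-SVP in the gas phase, all energies are electronic; a barrier counts from the minimum at the reactant end of the path. Eight of ten barriers of the card lie between 31.3 kcal/mol and 33.3 kcal/mol; the median is 32.4 kcal/mol. The card's test on itself: each member is left out in turn and given the median of the others; the mean absolute error is 0.7 kcal/mol, and 97% of the estimates lie within two kcal/mol. This reaction's own estimate, made without it, is 32.5 kcal/mol. The calculation gives a barrier of 31.2 kcal/mol. Among the card's barriers this one lies at the lower edge of the span that holds eight of ten. At 1.3 kcal/mol too high, the estimate's miss is larger than the card's mean error of 0.7 kcal/mol. At the saddle point, C4-S5 measures 2.42 Å to 2.48 Å in eight of ten of the card's reactions, 2.46 Å by the card's estimate and 2.41 Å in the calculation; C8-S5 measures 2.10 Å to 2.20 Å in eight of ten of the card's reactions, 2.14 Å by the card's estimate and 2.17 Å in the calculation. The saddle point is central, judged by how far the bond changes have come.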